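Notes to self on `C[C@H]1C[C@@:6]2(O)[CH2:8][C@@H:5]12>>C[C@H]1C[C:6](O)=[CH:8][CH2:5]1`. On seeing the structures, the forecaster thought of a three-membered ring that opens by itself while a hydrogen shifts to the neighbouring carbon.

What the drawing says. The reactant `C[C@H]1C[C@@:6]2(O)[CH2:8][C@@H:5]12` has a three-membered ring made of C5, C6 and C8, fused to a four-membered ring, and C6 bears the hydroxyl group. In the product `C[C@@H]1[CH2:5][CH:8]=[C:6](O)C1` there is one five-membered ring. C6-C5 breaks. C8-H8 breaks. C5-H8 forms. C6-C8 rises to a double bond. The reacting atoms at the saddle point form a ring of four atoms: H8, C8, C6 and C5.

The forecaster's reasoning, kept short. The forecaster reasoned that nothing attacks from outside, so that the molecule would have to pay for splitting a carbon-carbon bond into two radical centres. It reasoned that a lone pair on the oxygen could spread onto the odd electron growing at C6, and that this should make the stretching of C6-C5 cheaper. The forecaster held that opening the small ring should help as well. Even so, the forecaster expected a bond splitting joined to a hydrogen shift to keep the barrier up. On geometry, the forecaster argued that the radical centres should be developed before the hydrogen could transfer, so that C6-C5 should be as good as gone at the saddle point. The forecaster pictured H8 roughly in the middle between C8 and C5, with C8-H8 expected to be clearly stretched. The forecaster concluded that a saddle point with the heavy-atom change almost done and the hydrogen in flight should look like the product, and it guessed late.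

Now the calculation, geometry before energies. The carbon-carbon bond of the small ring is the thing to look at: the calculation gives C6-C5 at 1.52 Å in the reactant as the data set optimised it. At the saddle point it gives lengths of 1.23 Å for C5-H8 and 1.41 Å for C8-H8 and 1.57 Å for C6-C5 at the transition state. For reference, the calculation puts C8-H8 at 1.09 Å in the reactant as the data set optimised it, and C5-H8 at 1.10 Å in the product as the data set optimised it.

For the bonding I need a convention: bond orders are Wiberg bond orders in the IAO basis and charges are IAO charges, at B3LYP-D3(BJ)/def2-SVP on the data set's geometries. The calculation then gives C6-C5 with a bond order of 0.83 at the transition state, next to C8-H8 with a bond order of 0.35 and C5-H8 with a bond order of 0.56. On how far each has come: C6-C5 stands at 11% of its change in bond order, and C8-H8 stands at 63% of its change in bond order. For the new bond, C5-H8 stands at 59% of its change in bond order. On the two carbon-bound changes: C8-H8 is further along than C6-C5 at the transition state. Averaged, the three forming and breaking bonds have made 44% of their change in bond order on average at the transition state, and the calculation gives a synchronicity of 0.62 at the transition state. The charge on the shifting hydrogen comes out as 0.14 e on H8 in the reactant as the data set optimised it and 0.22 e on H8 at the transition state.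

Energies. Convention for these notes: energies are given in electronic energy at B97-D3/def2-mSVP in the gas phase, unless something else is named, and a barrier is counted from the reactant as the data set optimised it. The energies at B97-D3/def2-mSVP are those of the data set of Grambow, Pattanaik and Green; the set checked that the motion of the imaginary mode fits the bonds that change and reports no path followed down from the saddle point; bond orders, charges and any energy named at B3LYP-D3(BJ)/def2-SVP are ours, on the data set's geometries. The calculation gives a 62.8 kcal/mol barrier in electronic energy at B97-D3/def2-mSVP in the gas phase (above the reactant as the data set optimised it). Between the two sides it gives a reaction energy of -34.1 kcal/mol in electronic energy at B97-D3/def2-mSVP in the gas phase (between the two sides as the data set optimised them). For the way back it gives a reverse barrier of 96.9 kcal/mol in electronic energy at B97-D3/def2-mSVP in the gas phase (above the product as the data set optimised it).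

Verdicts, item by item. On the height: the blind forecast of 57.0 kcal/mol for the barrier in electronic energy at B97-D3/def2-mSVP in the gas phase (above the reactant as the data set optimised it) came out 5.8 kcal/mol too low. On the bond to the leaving hydrogen: the blind forecast of 1.38 Å for C8-H8 at the transition state came out 0.03 Å too short, which counts as a hit. On the ring bond: the forecast of 2.30 Å for C6-C5 came out 0.73 Å too long. On the look of the saddle point: the blind forecast that the transition state would be late does not hold: the transition state is central.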